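The forecaster could see the drawn reaction, `c1ccccc1C[N:4](C)Cc1[nH]c2ccccc2c1.[CH2:2]([Br:5])C=C>>C=C[CH2:2][N@+:4](C)(Cc1ccccc1)Cc1cc2ccccc2[nH]1.[Br-:5]`, together with the bonds that change and what was being asked. It could not see a single number from the calculation.

Reading the drawing is simple enough. In the substrate `C[N:4](Cc1ccccc1)Cc1[nH]c2c(c1)cccc2`, N4 carries a methyl group, a benzyl group and a methylene that links it to an indole ring. In the allyl bromide `[Br:5][CH2:2]C=C`, C2 is the methylene next to the vinyl group, and it carries Br5. N4-C2 forms and C2-Br5 breaks. The product has four carbon arms on N4 and a formal positive charge there, with bromide as the counterion. The drawing shows a displacement of halide from an alkyl halide by a tertiary amine.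

The forecaster reasoned that two neutral molecules would become a pair of opposite charges. It expected that separation of charge to cost energy. Several things should help, though. Bromide should leave readily. The forecaster assumed that the amine would be a strong nucleophile. It expected the vinyl group to help the carbon under attack through overlap of its pi system. Against this, the two arylmethyl arms on the nitrogen were thought to charge a penalty as the allyl carbon came in. The forecaster thought the indole nitrogen-hydrogen group might reach the departing bromide. It also reasoned that the same contact could favour the reactants, so only a small net gain should remain. It concluded that the help would offset the costs.

For the geometry, the forecaster expected a late transition state. The carbon-bromine bond should be stretched well beyond its normal length. The forming nitrogen-carbon bond should be fairly short, though clearly longer than in the product.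

Now for the calculation. Behind both energies and geometries stands OrbMol v2 (a neural network potential). The measure is gas-phase free energy (low modes after Grimme, 1 atm and 298 K), from the two partners' complex, unless said otherwise.

The climb comes out as a barrier of 29.4 kcal/mol. The blind guess of 18.0 kcal/mol for the barrier lies 11.4 kcal/mol under the calculated value. One initial conformer stands behind the barrier.

Next come the bonds themselves. GFN2-xTB gave charges and Wiberg bond orders. The two changing bonds show N4-C2 with a bond order of 0.31 at the saddle point and C2-Br5 with a bond order of 0.47.

The new bond shows an N4-C2 separation of 1.53 Å at the path's end and an N4-C2 distance of 2.06 Å at the saddle. The guess of 2.08 Å for N4-C2 is 0.02 Å longer than the calculated value.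

The bond to bromine shows C2-Br5 measuring 1.97 Å in the path's first minimum and a C2-Br5 distance of 2.55 Å at the saddle. The forecast of 2.48 Å for C2-Br5 is 0.07 Å shorter than the calculated value. The potential approximates ωB97M-V/def2-TZVPD.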